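Student: How close can anyone get to this transition state with nothing but the two structures to look at?

Tutor: Begin with what the forecaster could see. It had the structures, the bonds that change, the level and the medium; every number of the calculation stayed hidden from it. The reaction as drawn is `C[N-:2][N+:4]#[C:7]C(F)(F)F.Fc1ccccc1C[C:8]#[CH:6]>>C[n:2]1[n:4][c:7](C(F)(F)F)[cH:6][c:8]1Cc1ccccc1F`. As drawn, from left to right, this step is a 1,3-dipolar cycloaddition of a nitrile imine to an alkyne. Partner A is `C[N-:2][N+:4]#[C:7]C(F)(F)F`, which bears N2, N4 and C7, and partner B is `[CH:6]#[C:8]Cc1ccccc1F`, which bears C6 and C8. In partner A the methyl group sits on N2, which carries the formal negative charge. N4 carries the formal positive charge and is triple-bonded to C7, and C7 bears the trifluoromethyl group. In partner B, C6 is the terminal alkyne carbon and C8 bears the fluorobenzyl group. Two new bonds form, C7-C6 and N2-C8, and the product carries a five-membered ring.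

Now follow the forecaster's thinking. The forecaster reasoned that the trifluoromethyl group would withdraw electron density and make C7 the electrophilic end of the dipole. It reasoned that N2 would be the more nucleophilic and less orbitally active end. The forecaster judged the benzyl group on C8 a weak donor, and it expected the largest occupied-orbital coefficient on C6. The best orbital match should then pair C7 with C6, and that bond should form ahead of the other. The forecaster thought that N2 and the internal carbon C8 would be the poorer partners, so N2-C8 should stay the longer of the two distances at the saddle point. For the energy, the forecaster reasoned that nitrile imines were reactive dipoles and that the trifluoromethyl group would lower the empty orbital of the dipole. It concluded that both points should keep the barrier down. The forecaster expected a strongly exothermic step with both forming bonds still long, and it concluded that the transition state should lie early.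

Now the calculation. It locates a saddle point with a single imaginary frequency of 332i cm-1, and the path runs in one stage. Take C7-C6: the optimised structure has a C7-C6 distance of 2.24 Å at the transition state. The forecast of 2.20 Å for C7-C6 turned out 0.04 Å too short, which counts as a hit. Across the ring stands N2-C8, with an N2-C8 distance of 2.61 Å. The forecast of 2.55 Å for N2-C8 turned out 0.06 Å too short, which counts as a hit.

Next come the energies. Unless something else is named, barriers are counted from the complex of the two partners and given in electronic energy, in the gas phase, at ωB97M-V/def2-TZVP//B3LYP-D3(BJ)/def2-SVP. The whole step comes to a reaction energy of -113.5 kcal/mol in electronic energy between the minima at the two ends of the path at ωB97M-V/def2-TZVP//B3LYP-D3(BJ)/def2-SVP in the gas phase. The climb to the saddle point comes out as an 11.9 kcal/mol barrier in electronic energy above the complex of the two partners at ωB97M-V/def2-TZVP//B3LYP-D3(BJ)/def2-SVP in the gas phase. The blind forecast of 13.0 kcal/mol for the barrier in electronic energy above the complex of the two partners at ωB97M-V/def2-TZVP//B3LYP-D3(BJ)/def2-SVP in the gas phase turned out 1.1 kcal/mol too high, which counts as a hit.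

That leaves the question of how far the bonds have come. Charges are IAO charges and bond orders are Wiberg bond orders in the IAO basis, at B3LYP-D3(BJ)/def2-SVP. The two new bonds stand at a C7-C6 bond order of 0.24 at the transition state and an N2-C8 bond order of 0.14. Among the bonds already present in the partners, the saddle point has an N4-N2 bond order of 1.57, a C7-N4 bond order of 1.96 and a C6-C8 bond order of 2.64. The two distances end the path with a C7-C6 distance of 1.41 Å at the product end of the path and an N2-C8 distance of 1.37 Å. Measured along the way, C7-C6 has made 18% of its change in bond order at the transition state, and N2-C8 has made 11% of its change in bond order. The motion over the saddle point has its own division: C7-C6 makes up 79% of the stretching of the two forming bonds in the imaginary mode, and N2-C8 makes up 21% of the stretching of the two forming bonds in the imaginary mode. Along the path N2-C8 lags behind C7-C6. The two forming bonds have made 15% of their change in bond order on average at the transition state. The blind forecast that the transition state would be early holds: the saddle point is early.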